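Which bonds change in the step `C1CC[S:7]C1.C1CC1[C:2](=[O:5])[O:8][OH:4]>>C1CC[S:7](=[O:4])C1.C1CC1[C:2]([OH:5])=[O:8]`, and what barrier does the calculation find for it? S7 of the sulfide `C1CC[S:7]C1` carries two methylene groups and, as drawn, no oxygen. These two groups are the ends of a chain of four carbons, so the sulfide is a saturated ring of five atoms. The peracid `C1CC1[C:2](=[O:5])[O:8][OH:4]` has a cyclopropane ring of three carbons at one end. One carbon of that ring is bonded to C2, which also bears a double bond to O5 and a single bond to O8. O8 is joined to O4, and O4 carries H4. As drawn, from left to right, this step is an oxidation of a sulfide or thiophene at sulfur by a peracid. S7 and O4 are the atoms that meet: the S7-O4 bond forms and the O4-O8 bond breaks, so O4 passes from the peracid to the sulfur. H4 does not stay on O4: the O4-H4 bond breaks and the new H4-O5 bond forms, which puts the hydrogen on the former carbonyl oxygen. At C2 the two oxygens trade roles: C2-O5 drops to a single bond and O8-C2 rises to a double bond. The products are the sulfoxide `[O:4]=[S:7]1CCCC1`, in which S7 bears O4 through a double bond as drawn, and the carboxylic acid `[O:8]=[C:2]([OH:5])C1CC1`, in which C2 bears O8 as its carbonyl oxygen and O5 as its hydroxyl oxygen. Neither ring changes between the two sides, and no bond to a ring carbon changes. The geometries come from B3LYP-D3(BJ)/def2-SVP; the barriers, electronic energies in the gas phase, count from the separated molecules. This step's barrier reads 6.9 kcal/mol at B3LYP/def2-SVP and 2.5 kcal/mol at B3LYP-D3(BJ)/def2-SVP, a move by -4.4 kcal/mol. Among the 68 steps of its class computed alike the median move is -3.8 kcal/mol; between -5.6 kcal/mol and -3.2 kcal/mol lie eight of ten: this step lies inside that span. For a next step of this class computed alike: add the class's median to the barrier at B3LYP/def2-SVP and allow for 1.8 kcal/mol: in eight of ten or more of these steps the sum lay that near the barrier at B3LYP-D3(BJ)/def2-SVP. For this step the sum is 3.1 kcal/mol and the barrier at B3LYP-D3(BJ)/def2-SVP 2.5 kcal/mol: 0.6 kcal/mol apart, within the allowance; taken as it is, the barrier at B3LYP/def2-SVP misses that at B3LYP-D3(BJ)/def2-SVP by 4.4 kcal/mol; this step is one of the 68 steps counted.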